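`[Rh+2:6]<-1<-2<-3<-4([O:5]C(=[O:2])C)(<-[c]5(C)[c]1([c]4([c-]3(C)[c]52C)C)C)<-[n:3]1c(nc(cc1-c1ccc(O)c[cH:4]1)-c1ccccc1)N1CCCC1`

The organic partner is a pyrimidine held on Rh6 through N3, and a student asks how its aryl carbon C4 gets onto the metal. Here is the step: `[Rh+2:6]<-1<-2<-3<-4([O:5]C(=[O:2])C)(<-[c]5(C)[c]1([c]4([c-]3(C)[c]52C)C)C)<-[n:3]1c(nc(cc1-c1ccc(O)c[cH:4]1)-c1ccccc1)N1CCCC1>>[Rh+2:6]1<-2<-3<-4<-5(<-[c]6([c]2(C)[c]3([c]4([c-]56C)C)C)C)(<-[n:3]2c(N3CCCC3)nc(-c3ccccc3)cc2-c2[c:4]1cc(O)cc2)<-[O:5]=C([OH:2])C`

As drawn, the step is a metalation of an aromatic carbon by rhodium, with the proton passed to a bound carboxylate. An arrow in the drawing shows a ligand atom that lends electrons to the metal, and arrows from neighbouring carbons stand together for one side-on hold. Both geometries and energies stem from a neural network potential named OrbMol v2. The pyrimidine also carries a phenyl group and, on the carbon between its ring nitrogens, a pyrrolidine ring. Its aryl ring bears a hydroxyl group, and C4 sits beside the carbon joined to the pyrimidine. The ligands of Rh6 at the start include pentamethylcyclopentadienyl and acetate. By the drawing, Rh6-C4 and H4-O2 form, and C4-H4 breaks. After the step, a five-membered ring contains Rh6, N3 and C4, and acetic acid sits on Rh6 through O5. The system carries a single positive charge, and the counterion was left out. The start is the form with one carboxylate arm free, and the cost of reaching it from the chelate is left out.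

Given the structures, the kind of step and a remark on the starting form, and no number, the forecaster took the free carbonyl oxygen O2 as the internal base, reaching H4 through a six-membered arrangement while C4 moved onto Rh6 in a concerted, electrophilic cleavage. It reasoned that the positive charge made the metal fairly electrophilic and that the singly bound acetate spared a costly chelate opening, leaving the twisting of the aryl ring toward the pyrimidine and the crowding as the main penalties. The pyrrolidine pressing against the ring on the metal seemed to push the aryl group toward Rh6, a little help set against strain in the start, and the hydroxyl group looked only mildly enriching. All this pointed it to a moderate barrier. For the end, it weighed a strong metal-aryl bond and a five-membered metallacycle against trading a good anionic acetate donor for weakly held neutral acetic acid, and it judged the step about thermoneutral, slightly uphill. At the transition state, it pictured Rh6-C4 nearly formed, C4-H4 substantially stretched and the hydrogen roughly shared between C4 and O2.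

OrbMol v2 approximates ωB97M-V/def2-TZVPD, and a small network trained at that level on similar steps corrected its electronic energies. Zero-point energy is left out of the electronic energies, and a hydrogen moves in this step. Energies are gas-phase electronic energy, counted from the first minimum. The computation yields a saddle point 7.5 kcal/mol above the start. One initial conformer stands behind the barrier. The end lies 12.1 kcal/mol below the start. That leaves a return barrier of 19.6 kcal/mol. On the barrier the forecaster offered 17.0 kcal/mol, which is 9.5 kcal/mol too high. The forecast of 1.0 kcal/mol for end minus start proved 13.1 kcal/mol too high.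

Now follow the atoms that move. Rh6-C4 is 2.21 Å at the saddle point, against 2.68 Å before the step and 2.02 Å after the step. For Rh6-C4 in the transition state the guess, 2.21 Å, equals what was computed. Before the step C4-H4 is 1.09 Å, at the saddle point 1.31 Å. The forecast of 1.33 Å for C4-H4 at the saddle point proved 0.02 Å too long. H4-O2 moves from 1.33 Å at the saddle to 0.98 Å after the step. The angle C4-H4-O2 measures 165° in the transition structure. Before the step Rh6-O5 is 2.06 Å, at the saddle point 2.12 Å, after the step 2.18 Å. The angle O5-Rh6-C4 measures 95° in the transition structure. At the saddle point the angle N3-Rh6-C4 is 76°, after the step 78°.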